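At the saddle point of `CC(=O)O/[CH:8]=[CH:2]/[CH:6]=[CH2:1].COC(=O)C[CH:3]=[O:9]>>COC(=O)C[C@@H:3]1[CH2:1][CH:6]=[CH:2][C@@H:8](OC(C)=O)[O:9]1` the reacting atoms form a ring of six atoms. Four of them, C1, C6, C2 and C8, come from the chain `C=C/C=C/OC(C)=O`, and the other two, C3 and O9, come from `COC(=O)CC=O`.

As drawn, from left to right, this step is a hetero-Diels-Alder reaction of a diene with a heterodienophile.

Which bonds in that ring have to change? The drawn structures settle this. C8 carries the acetoxy group, and C3 carries the side chain with the methyl ester. Two bonds form, C1-C3 and C8-O9. C1-C6, C2-C8 and C3-O9 each drop to a single bond, and C6-C2 rises to a double bond.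

On which geometries do the energies of this step stand? The saddle point and the minima on both sides were optimised at B3LYP-D3(BJ)/def2-SVP. The levels M06-2X/6-311+G(d,p) and ωB97X-D/6-311+G(d,p) are single points on those geometries.

That leaves three open questions. How high is this saddle point at each level? What reaction energy does each level give? And how large is the shift at each single point, measured against the geometry's own level?

What follows is electronic energy at B3LYP-D3(BJ)/def2-SVP in the gas phase, with each barrier counted from the separated molecules, wherever nothing else is named. Starting from the level of the optimisation, the calculation gives a barrier of 10.1 kcal/mol at B3LYP-D3(BJ)/def2-SVP in the gas phase, in electronic energy, above the separated molecules. The first single point, taken on the same saddle point and the same minima, comes to a barrier of 16.6 kcal/mol at M06-2X/6-311+G(d,p)//B3LYP-D3(BJ)/def2-SVP in the gas phase, in electronic energy, above the separated molecules. The second single point comes to a barrier of 18.2 kcal/mol at ωB97X-D/6-311+G(d,p)//B3LYP-D3(BJ)/def2-SVP in the gas phase, in electronic energy, above the separated molecules.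

Now the two ends of the step, the separate molecules on the left and the ring product on the right. The level of the optimisation assigns them a -35.6 kcal/mol reaction energy at B3LYP-D3(BJ)/def2-SVP in the gas phase, in electronic energy, between the separate, relaxed molecules of the two sides. The first single point assigns a -36.9 kcal/mol reaction energy at M06-2X/6-311+G(d,p)//B3LYP-D3(BJ)/def2-SVP in the gas phase, in electronic energy, between the separate, relaxed molecules of the two sides. The second single point assigns a -34.4 kcal/mol reaction energy at ωB97X-D/6-311+G(d,p)//B3LYP-D3(BJ)/def2-SVP in the gas phase, in electronic energy, between the separate, relaxed molecules of the two sides.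

What remains is the barrier shift, taken one single point at a time and in the same sequence. In electronic energy in the gas phase, the change from B3LYP-D3(BJ)/def2-SVP to M06-2X/6-311+G(d,p)//B3LYP-D3(BJ)/def2-SVP raises the barrier, counted from the separated molecules, by 6.5 kcal/mol. For the second single point, in electronic energy in the gas phase, the change from B3LYP-D3(BJ)/def2-SVP to ωB97X-D/6-311+G(d,p)//B3LYP-D3(BJ)/def2-SVP raises the barrier, counted from the separated molecules, by 8.1 kcal/mol.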